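I need two new bonds in `O=[N+]([O-])c1ccc([N:9]=[N+:1]=[N-:2])cc1.N#C/[CH:8]=[CH:5]/C#N>>N#C[C@H:8]1[N:9](c2ccc([N+](=O)[O-])cc2)[N:1]=[N:2][C@@H:5]1C#N`: N9-C8 and N2-C5. No bond has to break. C8-C5 drops to a single bond, and N9-N1 drops to a single bond. N9 carries the benzene ring with its nitro group, and N2 is the free end of the azide. C8 and C5 each carry one cyano group. In the product, N9, N1, N2, C5 and C8 close a ring of five atoms.

As drawn, from left to right, this step is a 1,3-dipolar cycloaddition of an azide to an alkene.

At the saddle point the reacting atoms form a ring of five atoms. I take that saddle point and the minima on both sides as optimised at B3LYP-D3(BJ)/def2-SVP in gas phase. Every other level here is a single point on those geometries. Two questions are open. How high is the barrier? How far does that number differ from level to level?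

Unless something else is named, an energy here is an electronic energy at B3LYP-D3(BJ)/def2-SVP in the gas phase and a barrier is counted from the separated molecules. I begin with the geometry's own level, where the calculation gives a barrier that comes to 15.5 kcal/mol above the separated molecules, in electronic energy at B3LYP-D3(BJ)/def2-SVP in the gas phase. I take that number as the reference for every shift below. For the two sides I write down a reaction energy of -15.1 kcal/mol between the separate, relaxed molecules of the two sides, in electronic energy at B3LYP-D3(BJ)/def2-SVP in the gas phase.

Now one basis set after another. What does B3LYP-D3(BJ)/6-31G(d) give? I get a barrier that comes to 14.2 kcal/mol above the separated molecules, in electronic energy at B3LYP-D3(BJ)/6-31G(d)//B3LYP-D3(BJ)/def2-SVP in the gas phase. Beside it stands a reaction energy of -16.3 kcal/mol between the separate, relaxed molecules of the two sides, in electronic energy at B3LYP-D3(BJ)/6-31G(d)//B3LYP-D3(BJ)/def2-SVP in the gas phase. Going from B3LYP-D3(BJ)/def2-SVP to B3LYP-D3(BJ)/6-31G(d)//B3LYP-D3(BJ)/def2-SVP, in electronic energy in the gas phase, lowers the barrier, counted from the separated molecules, by 1.3 kcal/mol.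

And B3LYP-D3(BJ)/def2-TZVP? Here I note a barrier that comes to 19.3 kcal/mol above the separated molecules, in electronic energy at B3LYP-D3(BJ)/def2-TZVP//B3LYP-D3(BJ)/def2-SVP in the gas phase. The two sides come with a reaction energy of -9.1 kcal/mol between the separate, relaxed molecules of the two sides, in electronic energy at B3LYP-D3(BJ)/def2-TZVP//B3LYP-D3(BJ)/def2-SVP in the gas phase. Going from B3LYP-D3(BJ)/def2-SVP to B3LYP-D3(BJ)/def2-TZVP//B3LYP-D3(BJ)/def2-SVP, in electronic energy in the gas phase, raises the barrier, counted from the separated molecules, by 3.8 kcal/mol.

I commit to the basis sets as done and turn to other functionals, one at a time. What does PBE0-D3(BJ)/def2-SVP give? My entry is a barrier that comes to 14.4 kcal/mol above the separated molecules, in electronic energy at PBE0-D3(BJ)/def2-SVP//B3LYP-D3(BJ)/def2-SVP in the gas phase. Next to it I put a reaction energy of -22.6 kcal/mol between the separate, relaxed molecules of the two sides, in electronic energy at PBE0-D3(BJ)/def2-SVP//B3LYP-D3(BJ)/def2-SVP in the gas phase.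

What about ωB97X-D/def2-SVP? This entry is a barrier that comes to 18.6 kcal/mol above the separated molecules, in electronic energy at ωB97X-D/def2-SVP//B3LYP-D3(BJ)/def2-SVP in the gas phase. For the two sides I find a reaction energy of -22.4 kcal/mol between the separate, relaxed molecules of the two sides, in electronic energy at ωB97X-D/def2-SVP//B3LYP-D3(BJ)/def2-SVP in the gas phase. Going from B3LYP-D3(BJ)/def2-SVP to ωB97X-D/def2-SVP//B3LYP-D3(BJ)/def2-SVP, in electronic energy in the gas phase, raises the barrier, counted from the separated molecules, by 3.1 kcal/mol.

One level remains, M06-2X/def2-TZVP. It brings a barrier that comes to 22.9 kcal/mol above the separated molecules, in electronic energy at M06-2X/def2-TZVP//B3LYP-D3(BJ)/def2-SVP in the gas phase. The two sides stand at a reaction energy of -16.0 kcal/mol between the separate, relaxed molecules of the two sides, in electronic energy at M06-2X/def2-TZVP//B3LYP-D3(BJ)/def2-SVP in the gas phase. Going from B3LYP-D3(BJ)/def2-SVP to M06-2X/def2-TZVP//B3LYP-D3(BJ)/def2-SVP, in electronic energy in the gas phase, raises the barrier, counted from the separated molecules, by 7.4 kcal/mol.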